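Look at the labelled reaction, `[CH2:1]=[N+:7]=[N-:3].COc1ccc(/[N:2]=[CH:4]/C)cc1>>COc1ccc([N:2]2[N:3]=[N:7][CH2:1][C@@H:4]2C)cc1`, and start with the bonds. Two bonds have to be made: C1-C4, from the methylene carbon of the diazo partner to the imine carbon, and N3-N2, from the terminal nitrogen to the imine nitrogen. Which bonds have to be broken? No bond has to break outright. C1-N7 drops to a single bond, and C4-N2 drops to a single bond as well. You can also read off the substituents: C4 carries a methyl group, and N2 carries the ring with the methoxy group. The step drawn here, read from left to right, is a 1,3-dipolar cycloaddition of a diazo compound to an imine. At the saddle point, the reacting atoms C1, N7, N3, N2 and C4 form a ring of five atoms.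

Where do the structures come from? The saddle point and the minima on both sides were optimised at B3LYP-D3(BJ)/def2-SVP, and every other level you meet here is a single point on those geometries. That leaves you with three questions. How high is the barrier at the geometry's own level? What does each of the other levels give for this saddle point? How large is each shift?

For a start, here the level is B3LYP-D3(BJ)/def2-SVP in the gas phase, energies are told in electronic energy and a barrier is measured from the separated molecules, save where something else is named. The calculation gives a 14.3 kcal/mol barrier in electronic energy above the separated molecules at B3LYP-D3(BJ)/def2-SVP in the gas phase. Now keep the structures and change the level. The first single point brings a 14.8 kcal/mol barrier in electronic energy above the separated molecules at M06-2X/6-31G(d)//B3LYP-D3(BJ)/def2-SVP in the gas phase. The second brings a 13.2 kcal/mol barrier in electronic energy above the separated molecules at PBE0-D3(BJ)/def2-SVP//B3LYP-D3(BJ)/def2-SVP in the gas phase. The third brings a 16.9 kcal/mol barrier in electronic energy above the separated molecules at ωB97X-D/def2-SVP//B3LYP-D3(BJ)/def2-SVP in the gas phase.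

What about the two ends of the step? The geometry's own level yields a reaction energy of -26.1 kcal/mol in electronic energy between the separate, relaxed molecules of the two sides at B3LYP-D3(BJ)/def2-SVP in the gas phase. From the first single point you get a reaction energy of -31.7 kcal/mol in electronic energy between the separate, relaxed molecules of the two sides at M06-2X/6-31G(d)//B3LYP-D3(BJ)/def2-SVP in the gas phase. The second yields a reaction energy of -34.8 kcal/mol in electronic energy between the separate, relaxed molecules of the two sides at PBE0-D3(BJ)/def2-SVP//B3LYP-D3(BJ)/def2-SVP in the gas phase. The third yields a reaction energy of -32.7 kcal/mol in electronic energy between the separate, relaxed molecules of the two sides at ωB97X-D/def2-SVP//B3LYP-D3(BJ)/def2-SVP in the gas phase.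

Now for the shifts in the barrier, taken in the same order. Set against B3LYP-D3(BJ)/def2-SVP, M06-2X/6-31G(d)//B3LYP-D3(BJ)/def2-SVP moves the barrier, counted from the separated molecules, by 0.5 kcal/mol: the two values count as about the same; both barriers are in electronic energy in the gas phase. Next in line, set against B3LYP-D3(BJ)/def2-SVP, PBE0-D3(BJ)/def2-SVP//B3LYP-D3(BJ)/def2-SVP lowers the barrier, counted from the separated molecules, by 1.1 kcal/mol; both barriers are in electronic energy in the gas phase. And for the third single point, set against B3LYP-D3(BJ)/def2-SVP, ωB97X-D/def2-SVP//B3LYP-D3(BJ)/def2-SVP raises the barrier, counted from the separated molecules, by 2.6 kcal/mol; both barriers are in electronic energy in the gas phase.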